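The bonds to be made and broken in `N[C:1](=O)[C:4](N)(N)[C-:9]=[NH2+:8]>>N[C:1](=O)[C:9]([NH2:8])=[C:4](N)N` are C1-C9 and C1-C4: what is this step, and what does its barrier come to in two kinds of calculation, beside the other steps of its class and for a next one?

The steps of one class all share one pattern of changing bonds between the same elements; in this step a carbon-carbon bond forms, a carbon-carbon bond breaks, a carbon-carbon single bond becomes a double bond and a carbon-nitrogen double bond becomes a single bond; the members are steps that start from one molecule, taken from a public data set and computed anew. The class takes in which changing bonds share an atom and leaves out all else in a structure; in size the members go up to 10 non-hydrogen atoms.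

The reactant is an open chain with C4 between C1 and C9. C1 is the carbonyl carbon of a primary amide, bearing its oxygen and its amino group. C4 is a saturated carbon bonded to C1, to C9 and to two amino groups. C9 is bonded to C4 and N8 alone, bears no hydrogen and carries a formal negative charge. N8 is double-bonded to C9, bears two hydrogens and carries a formal positive charge; the molecule as a whole is neutral. In the step, the amide carbon C1 passes from C4 to C9, C9-N8 drops to a single bond and C9-C4 rises to a double bond. At the saddle point, C1, C4 and C9 form a ring of three atoms, and N8 lies outside it. The product carries no formal charge: C9 now bears the amide group, the amino group of N8 and the double bond to C4, and C4 bears two amino groups beside that double bond.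

Electronic energies in the gas phase, barriers from the minimum at the reactant end of the path; both levels on geometries from B3LYP-D3(BJ)/def2-SVP. From M06-2X/def2-TZVP to ωB97M-V/def2-TZVP this step's barrier goes from 20.6 kcal/mol to 22.4 kcal/mol: by +1.8 kcal/mol. In its class, 137 steps computed alike, the same change comes to +2.1 kcal/mol in the median and to between +1.2 kcal/mol and +2.8 kcal/mol in eight of ten: this step lies inside that span. The barrier at ωB97M-V/def2-TZVP of a next step computed alike is estimated by its barrier at M06-2X/def2-TZVP with the class's median added, give or take 0.9 kcal/mol: the sum lay that near in eight of ten or more of the steps counted. If nothing is added, this step's barrier at M06-2X/def2-TZVP is 1.8 kcal/mol off the one at ωB97M-V/def2-TZVP; adding the median gives 22.7 kcal/mol and leaves 0.3 kcal/mol: within the allowance. This step is itself among the 137 steps counted.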